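`CC(=O)/[CH:4]=[CH:1]/[O:5][CH2:6]/[CH:9]=[CH:8]\C`

C4-C8 has to be made and O5-C6 has to be broken, and every other change in `CC(=O)/[CH:4]=[CH:1]/[O:5][CH2:6]/[CH:9]=[CH:8]\C>>CC(=O)[C@H:4]([C@H:8](C)[CH:9]=[CH2:6])[CH:1]=[O:5]` is a change of bond order along the chain between them. As drawn, from left to right, this step is a Claisen-type [3,3]-sigmatropic rearrangement of an allyl vinyl or allyl aryl ether, sulfide or amine. The reactant is an open chain with no ring in it. Its vinyl side runs from the acetyl group through C4 and C1 to O5: C4 carries the acetyl group and one hydrogen, C1 carries O5 and one hydrogen, and the acetyl group and O5 are drawn trans across the C4-C1 double bond. Its allyl side runs from O5 through the methylene carbon C6 to C9 and C8: C9 carries one hydrogen, C8 carries one hydrogen and a methyl group, and C6 and that methyl group are drawn cis across the C9-C8 double bond. O5 is the ether oxygen between C1 and C6. The ends of the new bond are therefore the carbon with the acetyl group and the carbon with the methyl group. Along the chain, C1-O5 rises to a double bond, C6-C9 rises to a double bond, C4-C1 drops to a single bond and C9-C8 drops to a single bond. At the saddle point the reacting atoms form a ring of six atoms, a chair in the calculation. New in the product: C1 is an aldehyde carbon with O5 as its carbonyl oxygen, and C6 is the methylene end of a vinyl group on C8. C4 bears the acetyl group, the aldehyde carbon C1, C8 and one hydrogen; C8 bears the methyl group, the vinyl group, C4 and one hydrogen. Both are drawn as stereocentres. On geometries from B3LYP-D3(BJ)/def2-SVP throughout: electronic energies in the gas phase, with barriers from the reactant at its lowest located minimum. 26.4 kcal/mol at B3LYP-D3(BJ)/def2-SVP, 32.6 kcal/mol at ωB97M-V/def2-TZVP: this step's barrier moves by +6.2 kcal/mol between the two. Among the 2,091 steps of its class computed alike the median move is +6.1 kcal/mol; between +4.8 kcal/mol and +7.6 kcal/mol lie eight of ten: this step lies inside that span. What to allow for on a next step of this class computed alike: 1.5 kcal/mol around the barrier at B3LYP-D3(BJ)/def2-SVP with the class's median added, as in eight of ten or more of these steps. This step's own sum, 32.5 kcal/mol, misses its barrier at ωB97M-V/def2-TZVP by 0.1 kcal/mol: within the allowance.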